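`COC(=O)[N-:4][N+:3](C)=[CH2:9].Clc1cccc([C:5]#[CH:2])c1>>COC(=O)[N:4]1[N:3](C)[CH2:9][C:5](c2cccc(Cl)c2)=[CH:2]1`

`COC(=O)[N-:4][N+:3](C)=[CH2:9].N#CC[C:5]#[CH:2]>>COC(=O)[N:4]1[N:3](C)[CH2:9][C:5](CC#N)=[CH:2]1`

One class holds both reactions shown: taken from left to right as drawn, either one is a 1,3-dipolar cycloaddition of an azomethine imine to an alkyne.

Both reactions start from one and the same azomethine imine, `COC(=O)[N-:4][N+:3](C)=[CH2:9]`: a methylene carbon, C9, is double-bonded to N3, which carries the positive charge, and next to N3 stands N4, which carries the negative charge and the ester group. Beside it on the left-hand side of each reaction stands a terminal alkyne, with C2 as the end carbon bearing hydrogen and C5 as the inner carbon. The 3-chlorophenyl member uses `Clc1cccc([C:5]#[CH:2])c1`, the cyanomethyl member `N#CC[C:5]#[CH:2]`.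

The right-hand side of each reaction is one molecule, a five-membered ring with two neighbouring nitrogens and one carbon-carbon double bond. Two new bonds close that ring in both members: C9-C5 forms, and N4-C2 forms. No bond is drawn as broken outright. C9-N3 drops to a single bond. C5-C2, triple on the left-hand side, is a double bond on the right-hand side. The charges on N3 and N4 are gone.

The one thing changed from member to member is the group on C5. On both sides it sits directly on an atom whose bonds change: on the inner alkyne carbon on the left, on the ring carbon between C9 and C2 on the right. In the 3-chlorophenyl member a benzene ring is attached to C5, and its chlorine stands further off, with one ring carbon between it and the point of attachment. In the cyanomethyl member a methylene carbon is attached to C5, and the cyano group stands further off, on that methylene carbon.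

Lower means more negative or less positive, and a lower member is named only where the two differ by more than 1.0 kcal/mol; what is compared throughout is the electronic reaction energy in the gas phase; reactants and products keep the structures optimised at B3LYP-D3(BJ)/def2-SVP, at whichever level their energy is computed; a reaction energy is, for both members, the difference between the separate, relaxed molecules of the two sides, left-hand side subtracted from right-hand side.

For the reaction energy at M06-2X/def2-TZVP the calculation returns -64.9 kcal/mol for the 3-chlorophenyl member and -66.4 kcal/mol for the cyanomethyl member; the difference comes to 1.5 kcal/mol, and the lower value belongs to the cyanomethyl member.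

The 3-chlorophenyl member's reaction energy at ωB97M-V/def2-TZVP amounts to -68.0 kcal/mol, the cyanomethyl member's to -69.9 kcal/mol; the difference comes to 1.9 kcal/mol, and the lower value belongs to the cyanomethyl member.

The cyanomethyl member's reaction energy less the 3-chlorophenyl member's equals the energy of an exchange on paper, in which the cyanomethyl member's reaction runs forwards and the 3-chlorophenyl member's backwards.

The step from M06-2X/def2-TZVP to ωB97M-V/def2-TZVP changes the reaction energy of the 3-chlorophenyl member by -3.1 kcal/mol and that of the cyanomethyl member by -3.5 kcal/mol; the difference reads -1.5 kcal/mol at M06-2X/def2-TZVP and -1.9 kcal/mol at ωB97M-V/def2-TZVP and so changes by 0.4 kcal/mol.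

For 263 counted pairs from 257 reactions of the class, 0.3 kcal/mol is the median size of a difference's change, 3.2 kcal/mol that of a reaction energy's shift; in eight pairs out of ten the change is 0.6 kcal/mol or less; a lower member can be named at M06-2X/def2-TZVP in 212 pairs: at ωB97M-V/def2-TZVP the same member is lower in 202, the other in none, and the call is too close in 10; the pairs counted for the class include this pair.

Given a further pair from this class, the difference at M06-2X/def2-TZVP serves as the estimate at ωB97M-V/def2-TZVP, to within 0.6 kcal/mol eight times out of ten; the ranking is kept in 202 of 212 ranked pairs; single reaction energies are shifted at least twice as much, 3.2 kcal/mol against 0.3 kcal/mol in the median; the 0.6 kcal/mol reflects how the differences scatter, not how accurate either level is.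

This pair's own difference changes by 0.4 kcal/mol between the two settings, within the rule's 0.6 kcal/mol; the cyanomethyl member stays the lower member, at M06-2X/def2-TZVP and at ωB97M-V/def2-TZVP.

How often such an estimate holds was counted on some computed cases of the class; for further cases it may hold less often.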